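The forecaster thought at once of a four-electron ring closure on seeing `C[C:2](C)=[CH:9]/[N:1]=[C:7](/N)O`. The drawn chain runs from C2 through C9 and N1 to C7, and the product `C[C:2]1(C)[CH:9]=[N:1][C:7]1(N)O` is a ring of four atoms. C7-C2 forms, and no bond of the chain breaks. In the drawn structures C2-C9 drops to a single bond, C9-N1 rises to a double bond, and C7-N1 drops to a single bond. C2 carries two methyl groups; C7 carries an amino group and a hydroxy group.

The forecaster reasoned that closing a small ring should cost conjugation along the chain. It reasoned that the two methyl groups on C2 would get in the way of the approach to C7. The forecaster argued that the amino and hydroxy groups would stabilise the open form at C7, and that this help would be gone once C7 became tetrahedral. The forecaster concluded that the closure would cost energy overall. On that reasoning it expected a transition state that would look like the ring already, with the ends of the chain close. The forecaster judged that the barrier would be high for a ring closure of this pericyclic kind.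

Now to the geometry that the calculation gives for the saddle point. There the reacting atoms form a ring of four atoms, and the calculation puts C7-C2 at 2.13 Å at the transition state. For reference, the finished ring has C7-C2 at 1.60 Å at the product end of the path.

A distance alone says little about how the electrons have moved, and for that one turns to bond orders; by bond order is meant the Wiberg bond order in the IAO basis, by charge the IAO charge. The calculation gives C7-C2 with a bond order of 0.42 at the transition state, and on that scale C7-C2 stands at 46% of its change in bond order. Around the rest of the ring it finds C2-C9 with a bond order of 1.24, C9-N1 with a bond order of 1.62 and C7-N1 with a bond order of 1.13. As for the course of events, along the path the bonds change in one stage.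

What happens to the charge on the two ends that join? The calculation starts with C2 with a charge of -0.04 e at the reactant end of the path and C7 with a charge of 0.45 e. At the top of the path it has C2 with a charge of -0.12 e at the transition state and C7 with a charge of 0.44 e.

That leaves the energies, and a word on how they are counted: the level is B3LYP-D3(BJ)/def2-SVP in the gas phase and the energies are given in electronic energy, unless something else is named; a barrier is counted from the minimum at the reactant end of the path. For the closure the calculation gives a reaction energy of 27.7 kcal/mol in electronic energy between the minima at the two ends of the path at B3LYP-D3(BJ)/def2-SVP in the gas phase. How high is the climb, and does it depend on the functional? According to the calculation, the same saddle point gives a barrier in electronic energy above the minimum at the reactant end of the path in the gas phase of 56.1 kcal/mol at M06-2X/def2-TZVP, 53.9 kcal/mol at ωB97M-V/def2-TZVP and 54.6 kcal/mol at B3LYP-D3(BJ)/def2-SVP.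

The guesses can now be taken one at a time. On the new bond: the blind forecast of 2.10 Å for C7-C2 at the transition state came out 0.03 Å too short, which counts as a hit. On the look of the saddle point: the blind forecast that the transition state would be late does not hold: this is a central transition state. On the height of the climb: the blind forecast of 45.0 kcal/mol for the barrier in electronic energy above the minimum at the reactant end of the path at B3LYP-D3(BJ)/def2-SVP in the gas phase came out 9.6 kcal/mol too low.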